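Which number should I quote as the barrier of this step? Let us take it slowly, beginning with the structures as drawn: `CC(=O)O/[CH:5]=[CH:6]/[CH:1]=[CH2:7].O=C[C:2](Br)=[CH2:9]>>CC(=O)O[C@H:5]1[CH:6]=[CH:1][CH2:7][C@:2](Br)(C=O)[CH2:9]1`. In the chain of four carbons, C5 carries the acetate oxygen, and C7 is the bare methylene at the other end. In its partner, C2 bears the bromine and the formyl group, and C9 is a bare methylene end. Two bonds form, C7-C2 and C5-C9, so a ring of six carbons closes. C1-C6 rises to a double bond, while C7-C1, C6-C5 and C2-C9 each drop to a single bond.

As drawn, from left to right, this step is a Diels-Alder reaction.

The transition state we are following is exo, with the formyl group s-cis to the C2-C9 double bond.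

What might one say from the structures alone? The forecaster reasoned that the acetoxy group and the electron-poor partner should lower the barrier a little. It expected the trade of two pi bonds for two sigma bonds to release a great deal of energy, and it expected the quaternary carbon at C2 to take a little of that back.

Now we need a convention: the level is ωB97M-V/def2-TZVP//B3LYP-D3(BJ)/def2-SVP in the gas phase and the energies are given in electronic energy, unless something else is named; a barrier is counted from the separated molecules. The calculation gives a 16.5 kcal/mol barrier in electronic energy above the separated molecules at ωB97M-V/def2-TZVP//B3LYP-D3(BJ)/def2-SVP in the gas phase. As to the height of this climb, the blind forecast of 17.0 kcal/mol for the barrier in electronic energy above the separated molecules at ωB97M-V/def2-TZVP//B3LYP-D3(BJ)/def2-SVP in the gas phase was 0.5 kcal/mol too high, which counts as a hit.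

That is one number of several for the same saddle point. Zero-point motion is the next term, and with it we reach an 18.1 kcal/mol barrier in electronic energy with zero-point energy above the separated molecules at ωB97M-V/def2-TZVP//B3LYP-D3(BJ)/def2-SVP in the gas phase. For enthalpy the same saddle point shows a 17.4 kcal/mol barrier in enthalpy above the separated molecules at ωB97M-V/def2-TZVP//B3LYP-D3(BJ)/def2-SVP in the gas phase. Free energy comes next, with a 31.7 kcal/mol barrier in free energy (harmonic, 1 atm) above the separated molecules at ωB97M-V/def2-TZVP//B3LYP-D3(BJ)/def2-SVP in the gas phase. Grimme's treatment of the low modes brings a 32.5 kcal/mol barrier in free energy (low modes after Grimme, 1 atm) above the separated molecules at ωB97M-V/def2-TZVP//B3LYP-D3(BJ)/def2-SVP in the gas phase.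

The standard state of a free energy is the fixed pressure or concentration assigned to every molecule, and for dissolved species it is a concentration. On the molar scale, the harmonic treatment has a 29.8 kcal/mol barrier in free energy (harmonic, 1 M) above the separated molecules at ωB97M-V/def2-TZVP//B3LYP-D3(BJ)/def2-SVP in the gas phase. The low-mode treatment on that scale has a 30.6 kcal/mol barrier in free energy (low modes after Grimme, 1 M) above the separated molecules at ωB97M-V/def2-TZVP//B3LYP-D3(BJ)/def2-SVP in the gas phase.

Next, where does the count start? The two partners can also sit together as a complex, and from that minimum the calculation has an 18.8 kcal/mol barrier in electronic energy above the complex of the two partners at ωB97M-V/def2-TZVP//B3LYP-D3(BJ)/def2-SVP in the gas phase. The same zero in free energy yields a 22.4 kcal/mol barrier in free energy (harmonic, 1 atm) above the complex of the two partners at ωB97M-V/def2-TZVP//B3LYP-D3(BJ)/def2-SVP in the gas phase.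

How far apart do the two zeros lie? Counted from the complex of the two partners the barrier in electronic energy at B3LYP-D3(BJ)/def2-SVP in the gas phase is 4.8 kcal/mol higher than counted from the separated molecules. The depth of the complex is no sharp number here: in a double-zeta basis close partners borrow each other's basis functions, and that lowers both the complex and the transition state by a few kcal/mol against the separated molecules.

Where does the step lead? The path ends with a reaction energy in electronic energy between the minima at the two ends of the path at ωB97M-V/def2-TZVP//B3LYP-D3(BJ)/def2-SVP in the gas phase that comes to -44.8 kcal/mol. The geometry method alone has a reaction energy in electronic energy between the minima at the two ends of the path at B3LYP-D3(BJ)/def2-SVP in the gas phase that comes to -40.5 kcal/mol. The free molecules show a reaction energy in electronic energy between the separate, relaxed molecules of the two sides at ωB97M-V/def2-TZVP//B3LYP-D3(BJ)/def2-SVP in the gas phase that comes to -48.5 kcal/mol. The blind forecast of -34.0 kcal/mol for the reaction energy in electronic energy between the separate, relaxed molecules of the two sides at ωB97M-V/def2-TZVP//B3LYP-D3(BJ)/def2-SVP in the gas phase was 14.5 kcal/mol too high.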